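The reacting atoms of this case carry few groups, and those can be read directly from the drawings. In `[H]/[N:6]=[CH:3]/N` an amino group and a hydrogen sit on C3, which is doubly bonded to N6, and N6 itself bears a hydrogen. In `C[CH:2](C)[CH2:7]N` an amino group sits on C7, and the neighbouring C2 carries two methyl groups and H2. The reaction as drawn is `[H]/[N:6]=[CH:3]/N.C[CH:2](C)[CH2:7]N>>C[C:2](C)=[CH:7]N.N[CH2:3][NH2:6]`.

Two hydrogens change places here: H7 passes from C7 to C3, and H2 passes from C2 to N6. Thus C3-H7 and N6-H2 form, while H7-C7 and H2-C2 break. C2-C7 rises to a double bond, and C3-N6 drops to a single bond. At the saddle point the reacting atoms form a ring of six atoms. That saddle point and the minima on both sides were optimised at B3LYP-D3(BJ)/def2-SVP, and each other level is a single point on those geometries.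

The structures leave two questions open. How high is this saddle point, and how far does the number differ from level to level? The discussion concerns this one saddle point alone. Unless something else is named, an energy here is an electronic energy at B3LYP-D3(BJ)/def2-SVP in the gas phase, and a barrier is counted from the separated molecules.

The shifts come first. Set against B3LYP-D3(BJ)/def2-SVP, M06-2X/def2-TZVP//B3LYP-D3(BJ)/def2-SVP raises the barrier, counted from the separated molecules, by 10.2 kcal/mol, both in electronic energy in the gas phase. The remaining level comes next. Set against B3LYP-D3(BJ)/def2-SVP, ωB97M-V/def2-TZVP//B3LYP-D3(BJ)/def2-SVP raises the barrier, counted from the separated molecules, by 11.4 kcal/mol, both in electronic energy in the gas phase.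

Turning to the barriers themselves, with the saddle point and the minima on both sides kept as optimised at B3LYP-D3(BJ)/def2-SVP, the barrier in electronic energy above the separated molecules in the gas phase comes to 47.5 kcal/mol at B3LYP-D3(BJ)/def2-SVP, 57.7 kcal/mol at M06-2X/def2-TZVP and 59.0 kcal/mol at ωB97M-V/def2-TZVP.

A further question concerns the two ends of the step: what energy lies between the reactants and the products? The calculation gives a reaction energy of 10.9 kcal/mol in electronic energy between the separate, relaxed molecules of the two sides at B3LYP-D3(BJ)/def2-SVP in the gas phase. The first single-point level yields a reaction energy of 10.6 kcal/mol in electronic energy between the separate, relaxed molecules of the two sides at M06-2X/def2-TZVP//B3LYP-D3(BJ)/def2-SVP in the gas phase. The second comes to a reaction energy of 11.6 kcal/mol in electronic energy between the separate, relaxed molecules of the two sides at ωB97M-V/def2-TZVP//B3LYP-D3(BJ)/def2-SVP in the gas phase.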